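Describe the step `C[C:4]#[N+:2][O-:6].[CH2:9]=[O:1]>>C[C:4]1=[N:2][O:6][CH2:9][O:1]1` along its path, and state how high its barrier stands and where its transition state lies.

In `C[C:4]#[N+:2][O-:6]`, a methyl group sits on C4, and C4 is triply bonded to N2, which carries a formal positive charge and is joined in turn to O6, which carries a formal negative charge. In `[CH2:9]=[O:1]`, C9 carries two hydrogens and is doubly bonded to O1, which has no further group. The methyl group is the sole substituent on either partner, and it stands on C4, one of the reacting carbons. C4 and O6 are the two ends of the chain C4, N2, O6, and C9 and O1 are the two ends of the double bond. Two bonds form: C4-O1 and O6-C9. O1-C9 drops to a single bond, and C4-N2 is drawn triple on the left and double on the right. The product `C[C:4]1=[N:2][O:6][CH2:9][O:1]1` has a ring of five atoms. Going round it from C4 one meets N2, O6, C9 and O1, so C9 stands between two oxygens and C4 keeps its methyl group. The product is drawn with no formal charges.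

As drawn, from left to right, this step is a 1,3-dipolar cycloaddition of a nitrile oxide to a carbonyl group.

For the energies, barriers are counted from the complex of the two partners; unless something else is named they are given in electronic energy, in the gas phase, at B3LYP-D3(BJ)/def2-SVP. For the bonds, the bond orders are of Wiberg's kind, in the IAO basis. Along the path the bonds change in one stage.

Where does the transition state lie? The transition state lies at 42% of the stretch of the path in which the bonds change. The bonds to read there are C4-O1 and O6-C9. 42% into the stretch of the path in which the bonds change, the electronic energy at B3LYP-D3(BJ)/def2-SVP in the gas phase stands at 14.0 kcal/mol above the complex of the two partners; C4-O1 is 2.00 Å long (bond order 0.29), O6-C9 is 2.06 Å long (0.35).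

How high does the energy stand at the saddle point? The calculation gives a barrier of 14.0 kcal/mol in electronic energy above the complex of the two partners at B3LYP-D3(BJ)/def2-SVP in the gas phase. Beside it stands a barrier of 14.1 kcal/mol in electronic energy above the complex of the two partners at ωB97M-V/def2-TZVP//B3LYP-D3(BJ)/def2-SVP in the gas phase.

Is the transition state early or late? Judged by how far the bond changes have come, the transition state is early.

Then, beyond the saddle point, the pair to look at is again C4-O1 and O6-C9. 76% into the stretch of the path in which the bonds change, the electronic energy at B3LYP-D3(BJ)/def2-SVP in the gas phase stands at 4.9 kcal/mol below the complex of the two partners; C4-O1 is 1.62 Å long (bond order 0.77), O6-C9 is 1.76 Å long (0.72).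

The point at 76% of that stretch is not the path's end: its energy stands 25.4 kcal/mol above the minimum at the product end of the path. The step comes with a reaction energy in electronic energy between the minima at the two ends of the path at B3LYP-D3(BJ)/def2-SVP in the gas phase that comes to -30.3 kcal/mol. On the same geometries the more reliable ωB97M-V/def2-TZVP gives this step a reaction energy of -38.6 kcal/mol.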